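How far does the barrier of this step move between two kinds of calculation, and what should I allow for on the next step of its kind? Begin with the groups at the reacting atoms as drawn: `COC(=O)C[C:6](=[CH2:8])[CH2:7][O:4][S@@:1](C)=O>>COC(=O)C[C:6]([CH2:8][S@:1](C)(=O)=[O:4])=[CH2:7]`. The step drawn here, read from left to right, is a [2,3] rearrangement of an allyl sulfinate to an allyl sulfone. In the reactant, S1 carries a methyl group and a doubly bound oxygen besides O4, and O4 joins it to the methylene carbon C7. C7 stands on C6, which also bears the terminal methylene C8 through a double bond and a methylene group carrying the methyl ester. At one end of the reacting chain C7-O4 breaks, and at the other C8-S1 forms. C8-C6 drops to a single bond and C6-C7 rises to a double bond. O4-S1 rises to a double bond. At the saddle point the reacting atoms S1, O4, C7, C6 and C8 form a ring of five atoms. In the product `[CH2:7]=[C:6](CC(=O)OC)[CH2:8][S:1](C)(=O)=[O:4]`, S1 bears C8, the methyl group and two doubly bound oxygens, and C7 is the terminal methylene. Barriers from the reactant at its lowest located minimum, in electronic energy, in the gas phase, on geometries optimised at B3LYP-D3(BJ)/def2-SVP. 38.0 kcal/mol at B3LYP-D3(BJ)/def2-SVP, 39.6 kcal/mol at ωB97M-V/def2-TZVP: this step's barrier moves by +1.6 kcal/mol between the two. The class's own record, 38 steps computed alike: a median move of +0.7 kcal/mol, eight of ten from -0.4 kcal/mol to +1.3 kcal/mol: this step lies over the upper end of that span. A median move of +0.7 kcal/mol is less than the scatter around it: the allowance counts for more than the median; for a next step computed alike expect the barrier at ωB97M-V/def2-TZVP within 1.1 kcal/mol of its barrier at B3LYP-D3(BJ)/def2-SVP plus the class's median: the sum lay that near in eight of ten or more of the steps counted. This step's own barriers, 38.0 kcal/mol at B3LYP-D3(BJ)/def2-SVP and 39.6 kcal/mol at ωB97M-V/def2-TZVP, differ by 1.6 kcal/mol; the class's median added gives a sum of 38.7 kcal/mol, 0.9 kcal/mol away: within the allowance; the allowance is the greater distance from the median to an end of the span, so a step past the end nearer the median may still lie within it. This step is not among the 38 steps counted.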